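Notes to self on the methane loss from `[H]/N=[C:1](\[CH3:6])[NH:5]C(C)(N)O`. Read the drawing first. C1 is the amidine carbon. It carries the methyl carbon C6, an imino nitrogen with its own hydrogen, and N5. N5 bears H5 and a quaternary carbon that holds a methyl, an amino and a hydroxy group. That quaternary carbon sits next to the reacting core but is not one of the reacting atoms.

With labels the whole step is `[H]/N=[C:1](/[NH:5]C(C)(N)O)[CH3:6]>>CC(N)(O)[N:5]=[C:1]=N.[CH4:6]`. Comparing the two sides: C6-C1 breaks, N5-H5 breaks, and C6-H5 forms. N5-C1 is drawn single in the reactant and rises to a double bond in the product, which gives cumulated double bonds at the central carbon. The other product is methane. The four reacting atoms C1, N5, H5 and C6 make a ring of four at the saddle point.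

What would one guess from the structures alone? The forecaster reasoned that a methyl group should be a poor leaving fragment, having no lone pair to take up developing charge. It reasoned that the hydrogen would have to be handed over inside a tight four-membered arrangement. The forecaster judged that a strong carbon-carbon bond would be given up for only a limited return from the second nitrogen-carbon bond. The substituent on N5 was thought to lie outside the conjugation of the core, and the forecaster expected it to shift the barrier only slightly. The imino nitrogen was expected to help only a little. The forecaster concluded that the barrier should lie above the range of ordinary pericyclic steps. For the geometry it expected a stretched carbon-carbon bond alongside a carbon-hydrogen contact that would still be long. Judged by bond order, the forecaster expected the carbon-carbon cleavage to be the further along of the two.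

Now the saddle point itself. The calculation gives 1.38 Å for C6-H5 and 1.33 Å for N5-H5 and 2.00 Å for C6-C1 at the transition state. On the carbon-hydrogen distance: the forecast of 1.45 Å for C6-H5 is 0.07 Å longer than the calculated value and counts as a hit. On the carbon-carbon distance: the forecast of 2.15 Å for C6-C1 is 0.15 Å longer than the calculated value and counts as a hit.

How far has each bond come? A convention to fix beforehand: bond orders are Wiberg bond orders in the IAO basis and charges are IAO charges, at B3LYP-D3(BJ)/def2-SVP on the data set's geometries. The calculation gives a C6-C1 bond order of 0.42 at the transition state, next to a C6-H5 bond order of 0.35 and an N5-H5 bond order of 0.37. For the fourth side of the ring it gives an N5-C1 bond order of 1.49. In shares of the change: C6-C1 stands at 58% of its change in bond order, and C6-H5 stands at 36% of its change in bond order. For the bond that gives up the hydrogen, N5-H5 stands at 59% of its change in bond order. On the two bonds at the methyl carbon: the blind forecast that C6-C1 would be further along than C6-H5 at the transition state holds: at the transition state, C6-H5 is less advanced than C6-C1. On the two breaking bonds: N5-H5 and C6-C1 are about equally far along at the transition state. Over all three, on average the three forming and breaking bonds stand at 51% of their change in bond order at the transition state, and this is a central transition state. The calculation also gives a synchronicity of 0.85 at the transition state.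

Where does the charge sit in the ring? The calculation puts a charge of -0.62 e on C6 at the transition state and a charge of 0.31 e on H5. The other two ring atoms show a charge of 0.35 e on C1 and a charge of -0.41 e on N5.

Only now the energies. The convention: what follows is electronic energy at B3LYP-D3/TZVP in the gas phase wherever nothing else is named, with each barrier counted from the reactant as the data set optimised it on its own. Bond orders and charges are ours, at B3LYP-D3(BJ)/def2-SVP on the geometries of the RGD1 data set; the energies are that set's own, at B3LYP-D3/TZVP; the set assigned the saddle point to this reaction with a trained classifier, and it reports no path followed from it at a DFT level. How high is the climb? The calculation gives a barrier in electronic energy at B3LYP-D3/TZVP in the gas phase (above the reactant as the data set optimised it on its own) that comes to 97.5 kcal/mol. On that height: the blind forecast of 82.0 kcal/mol for the barrier in electronic energy at B3LYP-D3/TZVP in the gas phase (above the reactant as the data set optimised it on its own) lies 15.5 kcal/mol under the calculated value. For the two sides set against each other the calculation gives a reaction energy of 23.0 kcal/mol in electronic energy at B3LYP-D3/TZVP in the gas phase (between the molecules of the two sides, each as the data set optimised it on its own). For the way back, methane adding to the cumulated product, it gives a reverse barrier of 74.5 kcal/mol in electronic energy at B3LYP-D3/TZVP in the gas phase (above the separate products, each as the data set optimised it on its own).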